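Look at what is drawn before you think about any energy, and keep your eye on the alkene. One reaction runs `N#C[C:9]#[N+:6][O-:3].COC(=O)[CH:4]=[C:1](C)C>>COC(=O)[C@@H:4]1[C:9](C#N)=[N:6][O:3][C:1]1(C)C`. The other runs `N#C[C:9]#[N+:6][O-:3].C[C:1](C)=[CH:4]Cl>>C[C:1]1(C)[O:3][N:6]=[C:9](C#N)[C@H:4]1Cl`. The nitrile oxide `N#C[C:9]#[N+:6][O-:3]` is the same in both, with a cyano group on C9. C1 carries two methyl groups in both alkenes. So what changes? The group on C4: a methoxycarbonyl group in one member, a chlorine atom in the other. The change sits directly on a reacting atom. C9-C4 forms at that atom, O3-C1 forms at the other alkene carbon, and a ring of five atoms closes.

What would you expect from the structures alone? The forecaster reasoned that the cyano group leaves the dipole poor in electrons. The barrier should then depend mainly on how good a donor the alkene is. The ester would pull electron density out of the double bond, and the forecaster reasoned that its conjugation must be given up on the way to the transition state. The ester should also take up more room than chlorine at C4. Chlorine should deactivate the alkene only mildly. The forecaster expected the chloro member to have the lower barrier, and it also guessed the size of the gap.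

The level is ωB97M-V/def2-TZVP//B3LYP-D3(BJ)/def2-SVP in the gas phase and the energies are given in electronic energy, unless something else is named; a barrier is counted from the separated molecules. On the order of the two barriers: the blind forecast that the chloro member would have the lower barrier does not hold: the barrier in electronic energy above the separated molecules at ωB97M-V/def2-TZVP//B3LYP-D3(BJ)/def2-SVP in the gas phase for the methoxycarbonyl member, 11.7 kcal/mol, is lower than that for the chloro member, 14.3 kcal/mol. The blind forecast of 3.0 kcal/mol for the gap by which the chloro member would lie below the other, both barriers taken in electronic energy above the separated molecules at ωB97M-V/def2-TZVP//B3LYP-D3(BJ)/def2-SVP in the gas phase, came out 5.6 kcal/mol too large. Read from one member to the other, the barrier in electronic energy above the separated molecules at ωB97M-V/def2-TZVP//B3LYP-D3(BJ)/def2-SVP in the gas phase of the chloro member lies 2.6 kcal/mol above that of the methoxycarbonyl member.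

Now walk to the transition states, one bond at a time. The varied group stands on C4. The bond to ask about is C9-C4. The bond orders are of Wiberg's kind, in the IAO basis, at B3LYP-D3(BJ)/def2-SVP. The methoxycarbonyl member has lengths of 2.24 Å for C9-C4 and 2.35 Å for O3-C1 at the transition state of the methoxycarbonyl member, and the chloro member has lengths of 2.22 Å for C9-C4 and 2.41 Å for O3-C1 at the transition state of the chloro member. Set side by side, the two members are about the same in the C9-C4 distance, the share of its change in bond order that C9-C4 has made and the share of its change in bond order that O3-C1 has made, all at the transition state. And what of O3-C1, the bond at the carbon with the two methyl groups? O3-C1 at the transition state of the chloro member, 2.41 Å, is longer than that bond at the transition state of the methoxycarbonyl member, 2.35 Å. How far along the path do these structures stand? The transition state is early in both members. And where does the step end? The reaction energy in electronic energy between the separate, relaxed molecules of the two sides at ωB97M-V/def2-TZVP//B3LYP-D3(BJ)/def2-SVP in the gas phase for the methoxycarbonyl member, -51.5 kcal/mol, and that for the chloro member, -52.4 kcal/mol, are about the same.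

Does the barrier go with the O3-C1 distance at the transition state?

In this pair the lower barrier in electronic energy above the separated molecules at ωB97M-V/def2-TZVP//B3LYP-D3(BJ)/def2-SVP in the gas phase goes with the shorter O3-C1 distance at the transition state.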